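`COC(=O)C[N:9]=[N+:6]=[N-:4].C/[CH:3]=[CH:5]/CO>>COC(=O)C[N:9]1[N:6]=[N:4][C@@H:3](C)[C@@H:5]1CO`

`COC(=O)C[N:9]=[N+:6]=[N-:4].C/[CH:5]=[CH:3]/C>>COC(=O)C[N:9]1[N:6]=[N:4][C@H:3](C)[C@H:5]1C`

One class holds both reactions shown: taken from left to right as drawn, either one is a 1,3-dipolar cycloaddition of an azide to an alkene.

One group separates the two reactions: the hydroxymethyl member has a hydroxymethyl group on C5, where the methyl member has a methyl group. On the left-hand side of each stand two molecules. One is the azide, a chain of N9, N6 and N4 with N9 bonded to a methylene carbon that carries the ester group. The other is an alkene with C3 doubly bonded to C5 and a methyl group on C3, and the groups on C3 and C5 lie trans across that double bond. On the right-hand side of each stands one molecule, with a five-membered ring of N9, N6, N4, C3 and C5. In both reactions the right-hand side has two bonds that the left-hand side lacks: N9-C5 and N4-C3. No bond is gone entirely. C5-C3 drops to a single bond, and N9-N6 drops to a single bond. The changed group is on C5 on both sides: on the left on an alkene carbon, on the right on a ring carbon bonded to N9 and C3. C5 is an atom whose bonds change, and the oxygen of the hydroxymethyl group stands one atom removed from it.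

Reaction energies are ranked with their signs, the more negative being the lower, and not ranked at 1.0 kcal/mol or less apart; structures are not part of the comparison: reactants and products are those optimised at B3LYP-D3(BJ)/def2-SVP for both levels; only the level changes; the reaction energies stay electronic and in the gas phase; right-hand side less left-hand side, taken between the separate, relaxed molecules of the two sides: that is either member's reaction energy.

At B3LYP/def2-SVP the hydroxymethyl member shows a reaction energy of -29.6 kcal/mol, the methyl member one of -24.0 kcal/mol, so that the hydroxymethyl member lies 5.6 kcal/mol lower.

For the reaction energy at B3LYP-D3(BJ)/def2-SVP the calculation returns -37.5 kcal/mol for the hydroxymethyl member and -31.4 kcal/mol for the methyl member; the hydroxymethyl member's reaction energy is the lower of the two, by 6.1 kcal/mol.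

The difference, the methyl member's reaction energy less the hydroxymethyl member's, is itself a reaction energy: that of a formal exchange, the methyl member's reaction run forwards and the hydroxymethyl member's run backwards.

As the level changes, the hydroxymethyl member's reaction energy shifts by -7.9 kcal/mol, the methyl member's by -7.4 kcal/mol: the difference goes from +5.6 kcal/mol to +6.1 kcal/mol, a change of 0.5 kcal/mol.

For this class the count runs over 837 pairs, which draw on 758 reactions: a pair's difference changes by a median of 0.6 kcal/mol, against 7.1 kcal/mol for a reaction energy alone, both as sizes; in eight pairs out of ten the change is 1.2 kcal/mol or less; a lower member can be named at B3LYP/def2-SVP in 578 pairs: at B3LYP-D3(BJ)/def2-SVP the same member is lower in 501, the other in none, and the call is too close in 77; the pairs counted for the class include this pair.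

If a pair is a new one of this class, take the difference at B3LYP-D3(BJ)/def2-SVP to be its value at B3LYP/def2-SVP: within 1.2 kcal/mol of that value eight times out of ten; of the 578 ranked pairs the ranking survives in 501; one reaction energy alone shifts by 7.1 kcal/mol in the median, at least double the 0.6 kcal/mol of a difference; agreement between the two settings is counted; the accuracy of either level is a separate matter.

Held against that rule, this pair's difference changes by 0.5 kcal/mol, within the rule's 1.2 kcal/mol; at B3LYP/def2-SVP as at B3LYP-D3(BJ)/def2-SVP, the lower reaction energy belongs to the hydroxymethyl member.

How often such an estimate holds was counted on some computed cases of the class; for further cases it may hold less often.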